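`[cH:7]1[cH:4][n:6][n:1][cH:2][n:8]1.COC(=O)[CH:11]=[CH2:5]>>COC(=O)[C@@H:11]1[C@H:2]2[N:1]=[N:6][C@H:4]([CH:7]=[N:8]2)[CH2:5]1`

`[cH:7]1[cH:4][n:6][n:1][cH:2][n:8]1.[CH2:5]=[CH2:11]>>[CH:7]1=[N:8][C@@H:2]2[N:1]=[N:6][C@H:4]1[CH2:5][CH2:11]2`

Taken from left to right as drawn, each of the two reactions is a Diels-Alder reaction of an azine with an alkene or allene.

The same six-membered azine ring, with the atoms C7, C4, N6, N1, C2 and N8 in sequence, stands on the left-hand side of both the methoxycarbonyl member and the hydrogen member, paired in each with an alkene whose double bond is C5-C11. The right-hand side of each member is one bicyclic molecule: C2 and C4 are bridgehead atoms, linked by three bridges of two atoms each, namely N1 and N6, N8 and C7, and C11 and C5. Two bonds form, C4-C5 and C2-C11. What is gone is the alkene's double bond: C5-C11 drops to a single bond. In the azine ring, C4-N6, N1-C2, C7-C4 and C2-N8 drop to single bonds, and N6-N1 and C7-N8 rise to double bonds. The one changed group stands on C11: a methoxycarbonyl group, bonded through its carbonyl carbon, in the methoxycarbonyl member, and a hydrogen atom in the hydrogen member. On the left-hand side C11 is an alkene carbon; on the right-hand side it is a ring carbon bonded to C2 and C5. On both sides, then, the group sits directly on an atom whose bonds change.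

Two reaction energies within 1.0 kcal/mol of each other are too close to call; otherwise the more negative one is named as the lower; the four reaction energies are electronic energies, computed at B3LYP-D3(BJ)/def2-SVP; the structures of reactants and products were optimised once, in the gas phase, and both media use them; a reaction energy is, for both members, the difference between the separate, relaxed molecules of the two sides, left-hand side subtracted from right-hand side.

The methoxycarbonyl member's reaction energy in the gas phase amounts to -15.9 kcal/mol, the hydrogen member's to -18.0 kcal/mol: the hydrogen member is lower in reaction energy by 2.1 kcal/mol.

Taken in a conductor-like polarizable continuum model of toluene, the reaction energy is -14.9 kcal/mol in the methoxycarbonyl member's case and -17.6 kcal/mol in the hydrogen member's; the difference comes to 2.7 kcal/mol, and the lower value belongs to the hydrogen member.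

The hydrogen member's reaction energy less the methoxycarbonyl member's equals the energy of an exchange on paper, in which the hydrogen member's reaction runs forwards and the methoxycarbonyl member's backwards.

As the medium changes, the methoxycarbonyl member's reaction energy shifts by +1.0 kcal/mol, the hydrogen member's by +0.4 kcal/mol; the difference was -2.1 kcal/mol and becomes -2.7 kcal/mol: a change of 0.6 kcal/mol.

For this class the count runs over 319 pairs, which draw on 277 reactions: 0.4 kcal/mol is the median size of a difference's change, 0.9 kcal/mol that of a reaction energy's shift; in eight pairs out of ten the change is 0.7 kcal/mol or less; of 233 pairs with a lower member in the gas phase, that member is still the lower in the conductor-like model of toluene in 217, the other one in none, and the call is too close in 16; this pair was itself counted for the class.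

Looking ahead to the next pair of this class, carry the difference in the gas phase over unchanged; eight times out of ten the difference in the conductor-like model of toluene lies within 0.7 kcal/mol of that; the lower member stays the lower in 217 of 233 pairs that can be ranked; a difference changes by 0.4 kcal/mol in the median, a reaction energy on its own shifts by 0.9 kcal/mol: at least twice as much; the 0.7 kcal/mol reflects how the differences scatter, not how accurate the continuum model is.

For this pair the rule is off by 0.6 kcal/mol, a miss within the 0.7 kcal/mol that covers eight pairs in ten; the ranking is the same both times: the hydrogen member lies lower in the gas phase and in the conductor-like model of toluene.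

How often such an estimate holds was counted on some computed cases of the class; for further cases it may hold less often.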